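What happens to the bonds of this four-membered beta-lactone when it comes apart, and how high is the barrier for that step?

Let us begin with the groups in the drawing: `CN(C)C(=O)[C@@:9]1(C(F)(F)F)[CH2:6][C:4](=O)[O:7]1>>CN(C)C(=O)[C:9](C(F)(F)F)=[O:7].O=[C:4]=[CH2:6]`. On the left, C9 bears a trifluoromethyl group and a dimethylamide group, the latter attached through its carbonyl carbon. C9 has no hydrogen and is drawn with a defined configuration. C6, its neighbour in the ring, is a methylene carrying two hydrogens. C4 bears a carbonyl oxygen outside the ring, and O7 links C4 back to C9. Every atom in the drawing is uncharged.

As drawn, from left to right, this step is a [2+2] cycloreversion of a beta-lactone to a ketene and a carbonyl compound.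

Walk around the ring as drawn and you meet four atoms: C9, C6, C4 and O7. In the reactant, C9 has four neighbours joined by single bonds, and C4 has three neighbours. Two ring bonds break, C6-C9 and O7-C4, and they stand opposite each other in the ring. Each of the other two ring bonds rises to a double bond: C6-C4 and C9-O7. The ring therefore divides into two molecules, each holding two of its atoms. One is a ketone with a new carbonyl group at C9, flanked by the trifluoromethyl group and the dimethylamide group. The other is ketene, in which C4 is doubly bound to both C6 and its oxygen. No hydrogen changes its atom, and neither the trifluoromethyl group nor the dimethylamide group has a bond among those that change.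

On geometries from B3LYP-D3(BJ)/def2-SVP throughout: electronic energies in the gas phase, with barriers from the reactant at its lowest located minimum.

52.3 kcal/mol at B3LYP-D3(BJ)/def2-SVP, 47.4 kcal/mol at B3LYP-D3(BJ)/def2-TZVP: this step's barrier moves by -4.9 kcal/mol between the two.

Eight of ten of the 164 steps of its class computed alike show a move between -3.6 kcal/mol and -2.3 kcal/mol, with a median of -2.8 kcal/mol: this step lies under the lower end of that span.

A next step of this class computed alike: its barrier at B3LYP-D3(BJ)/def2-SVP plus the class's median, give or take 0.8 kcal/mol, is what to expect at B3LYP-D3(BJ)/def2-TZVP: it held in eight of ten or more of these steps.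

For this step the sum is 49.5 kcal/mol and the barrier at B3LYP-D3(BJ)/def2-TZVP 47.4 kcal/mol: 2.1 kcal/mol apart, outside the allowance; without the median added the miss is 4.9 kcal/mol; this step is one of the 164 steps counted.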